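Which bonds have to be made and broken in `O=C1CC/[N+:4](=[CH:3]/c2ccccc2)[N-:2]1.C[CH:6]=[O:5]>>C[C@H:6]1[C@H:3](c2ccccc2)[N:4]2CCC(=O)[N:2]2[O:5]1`? Two bonds form, C3-C6 and N2-O5. No bond breaks outright: C3-N4 drops to a single bond, and C6-O5 drops to a single bond. On the left, N4 carries the formal positive charge and N2 the formal negative charge, C3 bears the phenyl group, C6 bears the methyl group, and O5 is the carbonyl oxygen of the partner. The step drawn here, read from left to right, is a 1,3-dipolar cycloaddition of an azomethine imine to a carbonyl group. This way round is one of two ways in which these two partners could add; calculation alone does not settle which way such partners take in an experiment. The transition state on this path has the endo shape.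

What has to be known before anyone quotes the barrier of this step? A barrier is a difference between two energies, so two things need asking. Which kind of energy is meant? And from which starting point is it counted? What follows is electronic energy at ωB97M-V/def2-TZVP on geometries from B3LYP-D3(BJ)/def2-SVP in the gas phase, with each barrier counted from the separated molecules, wherever nothing else is named. On that footing the step faces a 27.0 kcal/mol barrier above the separated molecules, in electronic energy at ωB97M-V/def2-TZVP//B3LYP-D3(BJ)/def2-SVP in the gas phase.

Does zero-point energy move that figure? The step now faces a 29.2 kcal/mol barrier above the separated molecules, in electronic energy with zero-point energy at ωB97M-V/def2-TZVP//B3LYP-D3(BJ)/def2-SVP in the gas phase. Enthalpy is the next term to check, and the calculation has a 28.1 kcal/mol barrier above the separated molecules, in enthalpy at ωB97M-V/def2-TZVP//B3LYP-D3(BJ)/def2-SVP in the gas phase. What does free energy make of the same saddle point? Here the step carries a 42.8 kcal/mol barrier above the separated molecules, in free energy (harmonic, 1 atm) at ωB97M-V/def2-TZVP//B3LYP-D3(BJ)/def2-SVP in the gas phase. That figure treats every vibration one way, and the soft ones deserve a second look. The treatment of low modes after Grimme gives each vibration an entropy between that of a harmonic oscillator and that of a free rotor, closer to the rotor the softer the vibration, and leaves zero-point energy and enthalpy harmonic. With that treatment the step carries a 43.0 kcal/mol barrier above the separated molecules, in free energy (low modes after Grimme, 1 atm) at ωB97M-V/def2-TZVP//B3LYP-D3(BJ)/def2-SVP in the gas phase. The standard state is still open. The harmonic treatment then gives a 40.9 kcal/mol barrier above the separated molecules, in free energy (harmonic, 1 M) at ωB97M-V/def2-TZVP//B3LYP-D3(BJ)/def2-SVP in the gas phase, and the treatment after Grimme gives a 41.1 kcal/mol barrier above the separated molecules, in free energy (low modes after Grimme, 1 M) at ωB97M-V/def2-TZVP//B3LYP-D3(BJ)/def2-SVP in the gas phase.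

Now the second question: is the zero itself beyond dispute? A second count has the step facing a 36.9 kcal/mol barrier above the complex of the two partners, in electronic energy at ωB97M-V/def2-TZVP//B3LYP-D3(BJ)/def2-SVP in the gas phase. Beside it stands a 41.2 kcal/mol barrier above the complex of the two partners, in free energy (harmonic, 1 atm) at ωB97M-V/def2-TZVP//B3LYP-D3(BJ)/def2-SVP in the gas phase. How far apart do the two zeros lie? Counted from the complex of the two partners the barrier in electronic energy at B3LYP-D3(BJ)/def2-SVP in the gas phase is 11.6 kcal/mol higher than counted from the separated molecules. Keep basis-set superposition in mind: with a double-zeta basis, partners that sit close use each other's basis functions, so the complex and the saddle point both come out a few kcal/mol too low relative to the separated molecules.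

Where does the step lead? The path has a 22.7 kcal/mol reaction energy between the minima at the two ends of the path, in electronic energy at ωB97M-V/def2-TZVP//B3LYP-D3(BJ)/def2-SVP in the gas phase. It also has a 30.9 kcal/mol reaction energy between the minima at the two ends of the path, in electronic energy at B3LYP-D3(BJ)/def2-SVP in the gas phase.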